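`Fc1ccc(/[CH:5]=[CH:1]\[O:2][CH2:9][C:7]#[CH:3])cc1`

The drawing puts a para-fluorophenyl ring on C5, one hydrogen each on C5 and C1, and O2 on C1, with a propargyl group on the other side of that oxygen: `Fc1ccc(/[CH:5]=[CH:1]\[O:2][CH2:9][C:7]#[CH:3])cc1>>Fc1ccc([C@H:5]([CH:3]=[C:7]=[CH2:9])[CH:1]=[O:2])cc1`. As drawn, from left to right, this step is a propargyl Claisen-type [3,3]-sigmatropic rearrangement to an allene. The reactant is an enol ether. C5 and C1 share a double bond, with the ring and O2 cis across it. O2 also bonds to C9, a methylene carbon, which is joined to C7. C7 and C3 make up a terminal alkyne, with one hydrogen on C3. The C5-C3 bond forms and the O2-C9 bond breaks. C1-O2 rises to a double bond, C5-C1 drops to a single bond, C9-C7 rises to a double bond, and the C7-C3 triple bond drops to a double bond. New in the product are an aldehyde at C1 and an allene running through C3, C7 and C9, with a methylene end at C9. C5 now bears hydrogen, the fluorophenyl ring, the aldehyde carbon C1 and the allene carbon C3, four different groups that make it a stereocentre. Gas phase, electronic energies, barriers from the reactant at its lowest located minimum; the geometries come from B3LYP-D3(BJ)/def2-SVP. Between B3LYP/def2-SVP and B3LYP-D3(BJ)/def2-SVP this step's barrier moves by -4.6 kcal/mol: from 32.2 kcal/mol to 27.6 kcal/mol. Among the 195 steps of its class computed alike the median move is -3.0 kcal/mol; between -4.6 kcal/mol and -2.1 kcal/mol lie eight of ten: this step lies at the lower edge of that span. For a next step of this class computed alike, add the class's median to its barrier at B3LYP/def2-SVP and allow 1.6 kcal/mol either way for the barrier at B3LYP-D3(BJ)/def2-SVP: eight of ten or more of the counted steps lay inside. This step's own two misses: 4.6 kcal/mol with nothing added, 1.6 kcal/mol with the median added (29.2 kcal/mol against 27.6 kcal/mol); the second is within the allowance. This step is one of the 195 steps counted.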